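How high is the barrier of this step, and how far does that number differ from one level of theory to another?

Start with the ring of six reacting atoms at the saddle point, and with the reaction it belongs to: `C/[CH:8]=[CH:5]\[CH:3]=[CH2:7].c1coc([CH:2]=[O:1])n1>>C[C@@H:8]1[CH:5]=[CH:3][CH2:7][O:1][C@H:2]1c1ncco1`. Walk round that ring and you meet C8, C5, C3, C7, O1 and C2. As drawn, from left to right, this step is a hetero-Diels-Alder reaction of a diene with a heterodienophile.

Now read the two partners. The diene `[CH2:7]=[CH:3]/[CH:5]=[CH:8]\C` carries a methyl group on C8 and ends in a methylene group at C7. The aldehyde `[O:1]=[CH:2]c1ncco1` has its carbon, C2, attached to a five-membered ring holding oxygen and nitrogen. Two bonds form: C8-C2 and C7-O1. In the product `C[C@@H:8]1[CH:5]=[CH:3][CH2:7][O:1][C@H:2]1c1ncco1`, C5-C3 rises to a double bond, C8-C5 and C3-C7 drop to single bonds, and C2-O1 drops to a single bond.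

The saddle point and the minima on both sides were optimised at B3LYP-D3(BJ)/def2-SVP, and every other level is a single point on those structures. Throughout, the setting, unless another is named: electronic energy, B3LYP-D3(BJ)/def2-SVP, the gas phase, with a barrier measured from the separated molecules.

So there are three questions to ask. What does each move away from the geometry's own level do to the barrier? What barrier stands at each level? And what reaction energy goes with each?

Take the moves one at a time. One single point keeps the basis set of the geometry's own level, and here going from B3LYP-D3(BJ)/def2-SVP to PBE0-D3(BJ)/def2-SVP//B3LYP-D3(BJ)/def2-SVP, in electronic energy in the gas phase, lowers the barrier, counted from the separated molecules, by 2.3 kcal/mol. Two single points change the basis set as well. With one of them, going from B3LYP-D3(BJ)/def2-SVP to ωB97M-V/def2-TZVP//B3LYP-D3(BJ)/def2-SVP, in electronic energy in the gas phase, raises the barrier, counted from the separated molecules, by 4.6 kcal/mol. With the other, going from B3LYP-D3(BJ)/def2-SVP to ωB97X-D/6-311+G(d,p)//B3LYP-D3(BJ)/def2-SVP, in electronic energy in the gas phase, raises the barrier, counted from the separated molecules, by 5.3 kcal/mol.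

Now the barriers themselves. Level after level on the same structures (the saddle point and the minima on both sides, from B3LYP-D3(BJ)/def2-SVP), the barrier in electronic energy above the separated molecules in the gas phase reads 21.7 kcal/mol at B3LYP-D3(BJ)/def2-SVP, 19.4 kcal/mol at PBE0-D3(BJ)/def2-SVP, 26.3 kcal/mol at ωB97M-V/def2-TZVP and 27.0 kcal/mol at ωB97X-D/6-311+G(d,p).

The reaction energies remain, taken in the same order of levels. On the optimised structures, the calculation assigns the step a reaction energy of -25.1 kcal/mol between the separate, relaxed molecules of the two sides, in electronic energy at B3LYP-D3(BJ)/def2-SVP in the gas phase. The single point on the same basis set comes to a reaction energy of -33.9 kcal/mol between the separate, relaxed molecules of the two sides, in electronic energy at PBE0-D3(BJ)/def2-SVP//B3LYP-D3(BJ)/def2-SVP in the gas phase. The remaining two single points give a reaction energy of -27.9 kcal/mol between the separate, relaxed molecules of the two sides, in electronic energy at ωB97M-V/def2-TZVP//B3LYP-D3(BJ)/def2-SVP in the gas phase, and then a reaction energy of -26.2 kcal/mol between the separate, relaxed molecules of the two sides, in electronic energy at ωB97X-D/6-311+G(d,p)//B3LYP-D3(BJ)/def2-SVP in the gas phase.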